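Bonds to make and break in `C[C:8](=[O:3])[CH2:7][B:5](c1cccnc1)c1cccnc1>>C[C:8]([O:3][B:5](c1cccnc1)c1cccnc1)=[CH2:7]`: B5-O3 forms and B5-C7 breaks. As drawn, from left to right, this step is a 1,3-shift of boron from carbon to oxygen in an alpha-boryl ketone. The reactant is a methyl ketone whose other carbonyl substituent is a methylene group, C7, and that methylene carries boron. The atoms at issue lie in one open chain, B5, C7, C8, O3, joined by three bonds: B5-C7 single, C7-C8 single, C8-O3 double. C8 is the carbonyl carbon and bears the methyl group, O3 and C7. C7 bears two hydrogens, C8 and B5. O3 is bound to C8 alone. B5 has three neighbours, all carbons: C7 and one ring carbon from each of two pyridine rings. The two rings are alike, each a six-membered ring with one nitrogen, and each is attached to boron through a carbon with one ring carbon between it and the ring nitrogen. Those nitrogens have no bond to boron on either side of the arrow, and no atom on either side carries a formal charge. Besides the change at boron, the drawn structures show two changes of bond order: C7-C8 rises to a double bond and C8-O3 drops to a single bond. In the product O3 links C8 and B5, C7 is a terminal methylene doubly bound to C8, and B5 again has three neighbours, now O3 and the two ring carbons. No bond to hydrogen changes, the methyl group and both rings keep their bonds as drawn, and reactant and product are isomers. Geometries from B3LYP-D3(BJ)/def2-SVP; on them electronic energies in the gas phase, barriers from the reactant at its lowest located minimum. -2.7 kcal/mol: by so much this step's barrier moves from B3LYP-D3(BJ)/def2-SVP, 11.7 kcal/mol, to ωB97M-V/def2-TZVP, 9.0 kcal/mol. Over 41 steps of the class, computed alike, that change has a median of -1.8 kcal/mol; its middle eight tenths run from -2.7 kcal/mol to -0.8 kcal/mol: this step lies at the lower edge of that span. In eight of ten or more of these steps the class's median, added to the barrier at B3LYP-D3(BJ)/def2-SVP, gave the barrier at ωB97M-V/def2-TZVP to within 1.0 kcal/mol: on a next step of the class computed alike allow for that much. On this step itself 11.7 kcal/mol with the median added gives 9.9 kcal/mol, 0.9 kcal/mol from the 9.0 kcal/mol at ωB97M-V/def2-TZVP: within that allowance; taken as it is, the barrier at B3LYP-D3(BJ)/def2-SVP misses that at ωB97M-V/def2-TZVP by 2.7 kcal/mol; this step is one of the 41 steps counted.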